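`O=[N+]([O-])c1cccc([C:3]([O:7][CH2:8][C:6]#[CH:5])=[CH2:1])c1`

The ring of atoms in which the bonds change has six members, C1, C3, O7, C8, C6 and C5, and they are labelled in this reaction: `O=[N+]([O-])c1cccc([C:3]([O:7][CH2:8][C:6]#[CH:5])=[CH2:1])c1>>O=[N+]([O-])c1cccc([C:3](=[O:7])[CH2:1][CH:5]=[C:6]=[CH2:8])c1`. The step drawn here, read from left to right, is a propargyl Claisen-type [3,3]-sigmatropic rearrangement to an allene. The molecule on the left is an enol ether, and its oxygen, O7, carries a propargyl group through C8, with the alkyne at C6 and C5. The molecule on the right is an aryl ketone, with its carbonyl at C3 and O7, and an allene chain running C5, C6, C8 from the methylene carbon C1. Read as a chemist reads a drawing, one new bond appears and one old bond goes. C1-C5 forms, a new carbon-carbon bond joining the methylene end of the enol ether to the hydrogen-bearing end of the alkyne. O7-C8 breaks, cutting the propargyl carbon away from the oxygen. C3-O7 rises to a double bond, which is the ketone's carbonyl. C1-C3 drops to a single bond. C8-C6 rises to a double bond, and C6-C5, drawn triple on the left, is drawn double on the right; these two make up the allene. Among the six ring atoms, C3 alone carries a group other than hydrogen: a phenyl ring with a nitro group meta to C3. C1 and C8 are methylene carbons, and C5 bears one hydrogen. The class is one in which one molecule becomes another; energies, geometries and harmonic frequencies alike come from B3LYP-D3(BJ)/def2-SVP, gas phase; for both reaction energies the reactant side's energy is taken off the product side's: a difference between the reactant and the product, each at its lowest located minimum. In electronic energy the reaction energy is -28.3 kcal/mol, with zero-point energy -28.2 kcal/mol: this step's correction comes to +0.1 kcal/mol. With the count of molecules unchanged no vibration is won from free motion or lost to it; each vibration holds zero-point energy even at absolute zero, and the correction comes from how stiff the vibrations are on either side. Leaving the class aside and counting all 14,077 computed steps in which one molecule becomes another, none larger than 26 non-hydrogen atoms, the corrections centre on a median of 0.0 kcal/mol, with four in five between -0.9 kcal/mol and +1.8 kcal/mol; for any such step of a class not counted here the electronic reaction energy stands as the estimate; margin 1.8 kcal/mol. Set apart as this class, 197 counted steps show a median correction of -0.9 kcal/mol, with -1.2 kcal/mol to -0.3 kcal/mol for four in five; the step told here stands over that range. On a further step of the class the estimate of the reaction energy with zero-point energy is its electronic reaction energy less 0.9 kcal/mol, give or take 0.6 kcal/mol (how far that range reaches from its median); such a margin covers the correction alone and says nothing of how accurate either reaction energy is. Here the rule by the count of molecules leaves -28.3 kcal/mol as it stands, and the calculation gives -28.2 kcal/mol: a gap of 0.1 kcal/mol, inside that rule's margin of 1.8 kcal/mol. The class's rule yields -28.3 kcal/mol less 0.9 kcal/mol, that is -29.2 kcal/mol, and leaves 1.0 kcal/mol to the computed -28.2 kcal/mol: outside the class's margin of 0.6 kcal/mol; on this step the rule by the count of molecules is the closer of the two.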